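The question is which molecules stand on the two sides of `COC(=O)[C:6]1=[C:4](F)[CH2:2][S:8](=O)(=O)[CH2:9]1>>COC(=O)[C:6]([C:4](F)=[CH2:2])=[CH2:9].O=[S:8]=O`, and which bonds between the labelled atoms are gone or new.

The methyl ester group stands on C6 and a fluorine atom on C4, the two carbons of the double bond in the ring; next to them lie the methylene carbons, C9 beside C6 and C2 beside C4. S8 carries two oxygen atoms and is bonded to both methylene carbons. The step drawn here, read from left to right, is a cheletropic loss of sulfur dioxide from a 3-sulfolene to a diene.

The reactant `COC(=O)C1=C(F)CS(=O)(=O)C1` is one molecule with a five-membered ring, and sulfur is the one ring atom that is not carbon. The product side holds two molecules. The first, `COC(=O)[C:6]([C:4](F)=[CH2:2])=[CH2:9]`, is the open-chain diene, with C2 and C9 as its methylene ends. The second, `O=[S:8]=O`, is sulfur dioxide, made up of S8 and its two oxygen atoms. Two bonds break: C2-S8 and C9-S8. With both gone, the ring is open and S8 stands apart from the carbon chain. No pair of atoms that is unbonded on the reactant side is bonded on the product side. The new double bonds lie between atoms that are already joined: C2-C4 rises to a double bond, C6-C9 rises to a double bond, and C4-C6 drops to a single bond.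

In this class one molecule becomes two; both reaction energies are differences between the separate, relaxed molecules of the two sides, product side less reactant side; the geometries, the harmonic frequencies and the energies all come from one level, B3LYP-D3(BJ)/def2-SVP in the gas phase. A correction of -3.4 kcal/mol leads from this step's reaction energy of 4.7 kcal/mol in electronic energy to 1.3 kcal/mol with zero-point energy. Every vibration keeps some energy even at absolute zero, its zero-point energy; two molecules made from one have fewer vibrations together than the one had. Class aside, over 8,144 computed steps in which one molecule becomes two, none larger than 24 non-hydrogen atoms, the correction has a median of -3.8 kcal/mol, and four in five lie between -5.0 kcal/mol and -2.4 kcal/mol; so a step of no known class is estimated by its electronic reaction energy less 3.8 kcal/mol, with 1.4 kcal/mol as the margin. Among 493 counted steps of this class the median correction is -3.5 kcal/mol; -3.8 kcal/mol to -3.2 kcal/mol holds four in five; the step told here stands inside that range. On a further step of the class the estimate of the reaction energy with zero-point energy is its electronic reaction energy less 3.5 kcal/mol, give or take 0.3 kcal/mol, as far as that range reaches from the median; the two margins come from how far the corrections scatter; the error of the level itself is in neither. Here the rule by the count of molecules yields 0.9 kcal/mol and the calculation 1.3 kcal/mol: a gap of 0.4 kcal/mol, inside that rule's margin of 1.4 kcal/mol. Worked with the class's median, 4.7 kcal/mol less 3.5 kcal/mol comes to 1.2 kcal/mol, 0.1 kcal/mol from the computed 1.3 kcal/mol, inside the class's margin of 0.3 kcal/mol; here the class's rule comes nearer. The def2-SVP basis is too small for the bonds of oxidised sulfur. For steps of this kind the more reliable ωB97M-V/def2-TZVP puts the electronic reaction energy about 9 kcal/mol higher than B3LYP-D3(BJ)/def2-SVP does, which would make it about +14 kcal/mol for this step.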